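Which bonds have to be made, and which broken, in `CC(=O)/[CH:7]=[N+:9](/C)[O-:3].C[C:8](C)=[CH:1]OC(F)(F)F>>CC(=O)[C@H:7]1[N:9](C)[O:3][C:8](C)(C)[C@@H:1]1OC(F)(F)F`? Two bonds form, C7-C1 and O3-C8, and none is drawn as breaking. C7-N9 drops to a single bond, and C1-C8 drops to a single bond. What closes is a ring of five atoms, C7, N9, O3, C8 and C1, with the trifluoromethoxy group on C1 and two methyl groups on C8.

As drawn, from left to right, this step is a 1,3-dipolar cycloaddition of a nitrone to an alkene.

What has to be known before anyone quotes a barrier for this step? The structures, to begin with, and where they come from. The saddle point and the minima on both sides were optimised at B3LYP-D3(BJ)/def2-SVP in the gas phase. At the saddle point the reacting atoms form a ring of five atoms, and the arrangement is endo, with the acetyl carbonyl group s-trans to the reacting C7-N9 double bond. Every other level met below is a single point on those geometries.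

Here the level is B3LYP-D3(BJ)/def2-SVP in the gas phase, energies are told in electronic energy and a barrier is measured from the separated molecules, save where something else is named. How high, then, is the saddle point? The calculation finds a barrier that comes to 9.7 kcal/mol in electronic energy above the separated molecules at B3LYP-D3(BJ)/def2-SVP in the gas phase. And how do the two sides of the step compare? They show a -28.7 kcal/mol reaction energy in electronic energy between the separate, relaxed molecules of the two sides at B3LYP-D3(BJ)/def2-SVP in the gas phase.

A sceptic stops here and asks what these numbers owe to the level. What does another level say on the same structures, and by how much does its barrier differ?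

The opening candidate is M06-2X/6-31G(d). For the saddle point it returns a barrier that comes to 10.8 kcal/mol in electronic energy above the separated molecules at M06-2X/6-31G(d)//B3LYP-D3(BJ)/def2-SVP in the gas phase. For the two sides it has a -39.8 kcal/mol reaction energy in electronic energy between the separate, relaxed molecules of the two sides at M06-2X/6-31G(d)//B3LYP-D3(BJ)/def2-SVP in the gas phase. What is the shift against the level of the geometry? In electronic energy in the gas phase, the change from B3LYP-D3(BJ)/def2-SVP to M06-2X/6-31G(d)//B3LYP-D3(BJ)/def2-SVP raises the barrier, counted from the separated molecules, by 1.1 kcal/mol.

Same functional, another basis set: what of M06-2X/6-311+G(d,p)? Its answer for the saddle point is a barrier that comes to 12.4 kcal/mol in electronic energy above the separated molecules at M06-2X/6-311+G(d,p)//B3LYP-D3(BJ)/def2-SVP in the gas phase. The two sides stand at a -35.3 kcal/mol reaction energy in electronic energy between the separate, relaxed molecules of the two sides at M06-2X/6-311+G(d,p)//B3LYP-D3(BJ)/def2-SVP in the gas phase. And the shift? In electronic energy in the gas phase, the change from B3LYP-D3(BJ)/def2-SVP to M06-2X/6-311+G(d,p)//B3LYP-D3(BJ)/def2-SVP raises the barrier, counted from the separated molecules, by 2.7 kcal/mol.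

One level remains to be questioned, with a functional and a basis set of its own: ωB97X-D/def2-TZVP. Here the saddle point comes with a barrier that comes to 17.4 kcal/mol in electronic energy above the separated molecules at ωB97X-D/def2-TZVP//B3LYP-D3(BJ)/def2-SVP in the gas phase. The two sides show a -29.1 kcal/mol reaction energy in electronic energy between the separate, relaxed molecules of the two sides at ωB97X-D/def2-TZVP//B3LYP-D3(BJ)/def2-SVP in the gas phase. What is left to ask is the shift for this last case. In electronic energy in the gas phase, the change from B3LYP-D3(BJ)/def2-SVP to ωB97X-D/def2-TZVP//B3LYP-D3(BJ)/def2-SVP raises the barrier, counted from the separated molecules, by 7.7 kcal/mol.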